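Begin with what the drawing of `O=[C:5]1[C:3](=O)C[C:2]1=[CH2:7]` allows a doubter to say. It is a four-membered carbon ring. C5 and C3 are neighbours in it, and each carries a carbonyl oxygen. C2 is bonded to C5 and bears the exocyclic methylene C7. An unlabelled methylene group links C2 to C3 and closes the ring.

The product `O=[C:5]1[CH2:7][C:2]12C[C:3]2=O` has two three-membered rings that share C2 as a spiro atom, and each ring keeps one carbonyl group. Comparing the two drawings gives the bond changes. C5-C3 breaks. C5-C7 forms. C3-C2 forms. C2-C7 drops to a single bond. At the saddle point the reacting atoms form a ring of four atoms.

The drawings carry no energy, and a sceptic has to ask for one. How high is the barrier of this step? Before any figure can mean something, its convention must be fixed: the level is B3LYP-D3(BJ)/def2-SVP in the gas phase and the energies are given in electronic energy, unless something else is named; a barrier is counted from the minimum at the reactant end of the path.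

A barrier is always a barrier at some named level. What does this saddle point cost at each level that was applied to it? The answer of the calculation is that with the saddle point and the minima on both sides kept as optimised at B3LYP-D3(BJ)/def2-SVP, the barrier in electronic energy above the minimum at the reactant end of the path in the gas phase comes to 73.1 kcal/mol at B3LYP-D3(BJ)/def2-SVP, 73.2 kcal/mol at B3LYP/def2-SVP and 78.9 kcal/mol at ωB97M-V/def2-TZVP.

Two of these levels have names that differ in the dispersion term alone. What does that term do here? On that point, at B3LYP-D3(BJ)/def2-SVP, in electronic energy, the D3(BJ) dispersion term moves the barrier, counted from the minimum at the reactant end of the path, by 0.0 kcal/mol, which counts as about the same.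

The third level has another name altogether. How large is the shift against the level of the geometries? Here, going from B3LYP-D3(BJ)/def2-SVP to ωB97M-V/def2-TZVP//B3LYP-D3(BJ)/def2-SVP, in electronic energy in the gas phase, raises the barrier, counted from the minimum at the reactant end of the path, by 5.7 kcal/mol.

One question remains: where does the product end of the path lie? The optimised minima yield a reaction energy of 37.9 kcal/mol in electronic energy between the minima at the two ends of the path at B3LYP-D3(BJ)/def2-SVP in the gas phase. Leaving the dispersion term out, the single points give a reaction energy of 37.1 kcal/mol in electronic energy between the minima at the two ends of the path at B3LYP/def2-SVP//B3LYP-D3(BJ)/def2-SVP in the gas phase. The remaining level returns a reaction energy of 38.9 kcal/mol in electronic energy between the minima at the two ends of the path at ωB97M-V/def2-TZVP//B3LYP-D3(BJ)/def2-SVP in the gas phase.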